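`CC[C:5]#[N+:9][CH2-:3].COC[C:4]#[N:6]`

What does the barrier of this ring closure do when the group on C4 changes from methoxymethyl to 3-chlorophenyl?

One molecule is common to both reactions: `[CH2-:3][N+:9]#[C:5]CC`. Its C3 is a methylene end with a formal negative charge, N9 carries a formal positive charge, and C5 bears an ethyl group. The other molecule is a nitrile, `COCC#N` in one member and `N#Cc1cccc(Cl)c1` in the other. The first reaction is drawn as `CC[C:5]#[N+:9][CH2-:3].COC[C:4]#[N:6]>>CC[C:5]1=[N:9][CH2:3][N:6]=[C:4]1COC` and the second as `CC[C:5]#[N+:9][CH2-:3].Clc1cccc([C:4]#[N:6])c1>>CC[C:5]1=[N:9][CH2:3][N:6]=[C:4]1c1cccc(Cl)c1`. The two differ in the group on C4 and in nothing else.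

Which bonds must change? Two bonds form: C5-C4 and C3-N6. C4-N6 and C5-N9 each drop to a double bond. Each drawn product holds a five-membered ring.

Where does the change sit? The group stands directly on C4, an atom that gains a bond, and N6, the atom at the other new bond, is its neighbour. In one member C4 is bonded to a methylene carbon of the chain, and in the other to a carbon of the chlorine-bearing ring.

How high is the barrier in each member? For the energies, the level is ωB97M-V/def2-TZVP//B3LYP-D3(BJ)/def2-SVP in the gas phase and the energies are given in electronic energy, unless something else is named; a barrier is counted from the separated molecules. In the calculation, going from the methoxymethyl member to the 3-chlorophenyl member raises the barrier in electronic energy above the separated molecules at ωB97M-V/def2-TZVP//B3LYP-D3(BJ)/def2-SVP in the gas phase by 1.5 kcal/mol, from 4.8 kcal/mol to 6.3 kcal/mol.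

What do the two transition states look like? For what comes next, charges are IAO charges and bond orders are Wiberg bond orders in the IAO basis, at B3LYP-D3(BJ)/def2-SVP. On the position along the path, the transition state is early in both members.

How far has C5-C4 come, the bond at the carbon that carries the group? How far has C3-N6 come? And what charges do the reacting atoms carry? On these questions, the two members are about the same in the share of its change in bond order that C5-C4 has made, the share of its change in bond order that C3-N6 has made, the charge on C5, the charge on C3, the charge on C4 and the charge on N6, all at the transition state.

Where does each step end? The ring from the methoxymethyl nitrile comes with a reaction energy of -67.3 kcal/mol in electronic energy between the separate, relaxed molecules of the two sides at ωB97M-V/def2-TZVP//B3LYP-D3(BJ)/def2-SVP in the gas phase for the methoxymethyl member. The ring from the 3-chlorophenyl nitrile comes with a reaction energy of -66.3 kcal/mol in electronic energy between the separate, relaxed molecules of the two sides at ωB97M-V/def2-TZVP//B3LYP-D3(BJ)/def2-SVP in the gas phase for the 3-chlorophenyl member.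

How do the barriers look at the geometry's own level? There, the barrier in electronic energy above the separated molecules at B3LYP-D3(BJ)/def2-SVP in the gas phase for the methoxymethyl member, 1.9 kcal/mol, is lower than that for the 3-chlorophenyl member, 3.8 kcal/mol.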